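`CC(=O)[CH:4]=[N+:8]=[N-:9].FC(F)(F)c1ccc(C[C:2]#[CH:5])cc1`

Let us start with what the drawing gives us. C4 carries a hydrogen and an acetyl group, and it is bonded to N8, which is bonded in turn to the terminal N9. On the other partner, C5 is the alkyne carbon with a hydrogen on it. C2 is the inner alkyne carbon, and it carries a methylene group leading to a benzene ring with a trifluoromethyl group in the para position. Here is the step as drawn: `CC(=O)[CH:4]=[N+:8]=[N-:9].FC(F)(F)c1ccc(C[C:2]#[CH:5])cc1>>CC(=O)[C@@H:4]1[N:8]=[N:9][C:2](Cc2ccc(C(F)(F)F)cc2)=[CH:5]1`.

As drawn, from left to right, this step is a 1,3-dipolar cycloaddition of a diazo compound to an alkyne.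

Now we read the bonds off the two sides. C4-C5 forms and N9-C2 forms. C4-N8 drops to a single bond. C5-C2 is drawn triple on the left and double on the right. The product has a five-membered ring, made of C4, N8, N9, C2 and C5, with the acetyl group and the hydrogen still on C4.

We have a saddle point for this step, and it and the minima on both sides were optimised at B3LYP-D3(BJ)/def2-SVP. There the reacting atoms form a ring of five atoms, and the carbonyl group on C4 is s-trans. Two questions are open on the board. How high is the barrier? And how far does that number differ from level to level, with these optimised structures kept as they are?

Unless something else is named, barriers are counted from the complex of the two partners and given in electronic energy, in the gas phase, at B3LYP-D3(BJ)/def2-SVP. The calculation gives the step a 21.5 kcal/mol barrier in electronic energy above the complex of the two partners at B3LYP-D3(BJ)/def2-SVP in the gas phase. For the path from end to end we write down a reaction energy that comes to -40.2 kcal/mol in electronic energy between the minima at the two ends of the path at B3LYP-D3(BJ)/def2-SVP in the gas phase.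

Every other level on our board is a single point on those structures. With another basis set in place, the step now carries a 22.6 kcal/mol barrier in electronic energy above the complex of the two partners at B3LYP-D3(BJ)/def2-TZVP//B3LYP-D3(BJ)/def2-SVP in the gas phase. From B3LYP-D3(BJ)/def2-SVP to B3LYP-D3(BJ)/def2-TZVP//B3LYP-D3(BJ)/def2-SVP the barrier, counted from the complex of the two partners, rises by 1.1 kcal/mol; both barriers are in electronic energy in the gas phase. Beside it we note a reaction energy that comes to -36.0 kcal/mol in electronic energy between the minima at the two ends of the path at B3LYP-D3(BJ)/def2-TZVP//B3LYP-D3(BJ)/def2-SVP in the gas phase.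

Next on the board we read a 20.2 kcal/mol barrier in electronic energy above the complex of the two partners at B3LYP/6-31G(d)//B3LYP-D3(BJ)/def2-SVP in the gas phase, and for the two ends of the path a reaction energy that comes to -44.2 kcal/mol in electronic energy between the minima at the two ends of the path at B3LYP/6-31G(d)//B3LYP-D3(BJ)/def2-SVP in the gas phase. From B3LYP-D3(BJ)/def2-SVP to B3LYP/6-31G(d)//B3LYP-D3(BJ)/def2-SVP the barrier, counted from the complex of the two partners, falls by 1.3 kcal/mol; both barriers are in electronic energy in the gas phase.

With that basis set kept and another functional in place, we now have a reaction energy that comes to -45.6 kcal/mol in electronic energy between the minima at the two ends of the path at M06-2X/6-31G(d)//B3LYP-D3(BJ)/def2-SVP in the gas phase for the whole path. The saddle point here stands at a 23.0 kcal/mol barrier in electronic energy above the complex of the two partners at M06-2X/6-31G(d)//B3LYP-D3(BJ)/def2-SVP in the gas phase. From B3LYP-D3(BJ)/def2-SVP to M06-2X/6-31G(d)//B3LYP-D3(BJ)/def2-SVP the barrier, counted from the complex of the two partners, rises by 1.5 kcal/mol; both barriers are in electronic energy in the gas phase.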